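`COC(=O)OC[C:1](COC(=O)OC)=[O+:3][O-:7].[OH2:5]>>COC(=O)OC[C:1](COC(=O)OC)([O:3][OH:7])[OH:5]`

`C[C:1](C)=[O+:3][O-:7].[OH2:5]>>C[C:1](C)([O:3][OH:7])[OH:5]`

The pair shown is made of two reactions of a single class: from left to right as drawn, an addition of the O-H bond of a single water or alcohol molecule across a carbonyl oxide, computed in the gas phase each time.

One group separates the two reactions: the methoxycarbonyloxy member carries a methoxycarbonyloxy group on each of the two carbons attached to C1, and the hydrogen member carries a hydrogen atom at each of those positions, which makes those two carbons methyl carbons. On the left-hand side of each reaction stand two molecules. One is the carbonyl oxide, in which C1 is doubly bonded to O3, and O3, with a formal positive charge, is bonded to O7, with a formal negative charge. The other is a water molecule, whose oxygen is O5 and one of whose hydrogens is H5. On the right-hand side stands one molecule, in which C1 bears a hydroxyl group through O5 and a chain running through O3 and O7 to H5. For both members, C1-O5 forms and O7-H5 forms, O5-H5 breaks, and C1-O3 drops to a single bond. The formal charges on O3 and O7 are gone on the right-hand side. The methoxycarbonyloxy group stands on neither C1 nor any other atom whose bonds change. On each side, its linking oxygen is bonded to a methylene carbon, and that methylene carbon is bonded to C1, which places the group next to C1, two bonds away from it.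

Both reaction energies are defined alike: the difference between the separate, relaxed molecules of the two sides, with the left-hand side subtracted; which member has the lower, that is the more negative, reaction energy is said only for differences above 1.0 kcal/mol; the four numbers rest on the structures optimised at B3LYP-D3(BJ)/def2-SVP, on which the harmonic frequencies are computed at the same level; the level B3LYP-D3(BJ)/def2-SVP and the gas phase are common to the four reaction energies; the conditions behind a free energy are an ideal gas at 1 atm for each molecule, and 298.15 K; both reactions join two molecules into one; the entropy lost with the free motion of two molecules enters only the free energy, with a plus sign.

The reaction energies in electronic energy are -51.1 kcal/mol (the methoxycarbonyloxy member) and -44.1 kcal/mol (the hydrogen member); the methoxycarbonyloxy member's reaction energy is the lower of the two, by 7.0 kcal/mol.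

For the reaction energy in free energy the calculation returns -36.2 kcal/mol for the methoxycarbonyloxy member and -29.1 kcal/mol for the hydrogen member; the difference comes to 7.1 kcal/mol, and the lower value belongs to the methoxycarbonyloxy member.

Subtracting the methoxycarbonyloxy member's reaction energy from the hydrogen member's gives the energy of a formal exchange: the hydrogen member's reaction forwards, the methoxycarbonyloxy member's backwards.

From electronic energy to free energy, +14.9 kcal/mol is the shift of the methoxycarbonyloxy member's reaction energy and +15.0 kcal/mol that of the hydrogen member's; the difference was +7.0 kcal/mol and becomes +7.1 kcal/mol: a change of 0.1 kcal/mol.

Within the class (132 counted pairs from 95 reactions), a reaction energy shifts by 15.4 kcal/mol in the median, a difference by 0.7 kcal/mol (sizes only); eight in ten differences change by 1.6 kcal/mol at most; a lower member can be named in electronic energy in 87 pairs: in free energy the same member is lower in 79, the other in 1, and the call is too close in 7; this pair is part of that count.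

Looking ahead to the next pair of this class, carry the difference in electronic energy over unchanged; eight times out of ten the difference in free energy lies within 1.6 kcal/mol of that; in 79 of the 87 ranked pairs the lower member stays the same; single reaction energies are shifted at least twice as much, 15.4 kcal/mol against 0.7 kcal/mol in the median; the counts compare one setting with the other and give no verdict on the harmonic treatment.

In this pair the difference changes by 0.1 kcal/mol, within the rule's 1.6 kcal/mol; the ranking is the same both times: the methoxycarbonyloxy member lies lower in electronic energy and in free energy.

How often such an estimate holds was counted on some computed cases of the class; for further cases it may hold less often.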